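Which groups sit on and next to the reacting atoms in `COC(=O)[C@@H]1[C@@H](Cl)[C@H:8]2[C:4](=O)[O:7][C@@H:5]1[CH:2]=[CH:9]2>>O=[C:4]=[O:7].COC(=O)[C@@H]1[C@@H](Cl)[CH:8]=[CH:9][CH:2]=[CH:5]1`?

As drawn, from left to right, this step is a retro-Diels-Alder loss of carbon dioxide from the bicyclic adduct of a 2-pyrone and an alkene.

In the reactant, C4 is the carbonyl carbon of a lactone and O7 is the ring oxygen of that lactone. C4 is bonded to C8, and O7 is bonded to C5. C8 and C5 are the bridgeheads, and each bears one hydrogen. Next to C8 stands a ring carbon that bears chlorine. Next to C5 stands a ring carbon that bears a methyl ester.

How are the bridgeheads linked? Three two-atom bridges join them: C4 with O7, C9 with C2, and the carbon bearing chlorine with the carbon bearing the ester. C9 and C2 share the double bond of the reactant.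

Which bonds break? Two do: C8-C4 and C5-O7. The unit of C4 and O7 leaves as `O=[C:4]=[O:7]`. In that molecule, O7-C4 rises to a double bond.

What becomes of the remaining ring atoms? The second product is `COC(=O)[C@H]1[CH:5]=[CH:2][CH:9]=[CH:8][C@@H]1Cl`, a six-membered carbon ring. In this ring, C8-C9 rises to a double bond, C2-C5 rises to a double bond, and C9-C2 drops to a single bond.

The zero of every barrier is the reactant at its lowest located minimum; every barrier here is an electronic energy at B3LYP-D3(BJ)/def2-SVP; the geometries are those optimised in the gas phase, and a solvent model enters by single-point energies on them.

This step has a barrier of 32.4 kcal/mol in the gas phase and one of 30.5 kcal/mol in a conductor-like polarizable continuum model of acetonitrile, a shift of -1.9 kcal/mol with the change of medium.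

Across the 400 steps counted in this class, this change of medium moves the barrier by -1.8 kcal/mol in the median; -2.4 kcal/mol to -0.8 kcal/mol covers eight of ten steps; this step belongs to those counted and lies within that span.

If a further step of this class is in question, to get the barrier in the conductor-like model of acetonitrile, take 1.8 kcal/mol off the one in the gas phase, plus or minus 1.0 kcal/mol (so far does the span reach from its median); such a margin leaves the continuum model's own error aside; at 1.0 kcal/mol the margin is over half of the median's 1.8 kcal/mol: the rule says which way the barrier shifts rather than how far.

Taking this step as the case, 32.4 kcal/mol less 1.8 kcal/mol is 30.6 kcal/mol, beside 30.5 kcal/mol computed in the conductor-like model of acetonitrile, so that 0.1 kcal/mol lies between the two, inside the margin; the barrier in the gas phase, left as it is, lies 1.9 kcal/mol from the value computed in the conductor-like model of acetonitrile. With the geometries unchanged, a better level, ωB97M-V/def2-TZVP, gives this step a gas-phase barrier of 39.5 kcal/mol.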